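`C[N:4](C)C.C#C[CH2:1][Br:8]`

N4 carries three methyl groups. C1 is a methylene carbon with Br8 on it and a terminal alkyne right next to it. The step as drawn: `C[N:4](C)C.C#C[CH2:1][Br:8]>>C#C[CH2:1][N+:4](C)(C)C.[Br-:8]`. N4-C1 forms and C1-Br8 breaks in the same step, and two neutral molecules end up as an ammonium cation and a bromide anion.

As drawn, from left to right, this step is a Menshutkin reaction (an amine with an alkyl halide).

From these structures alone, what should happen? The forecaster reasoned that charge is created along the way, and that the polar medium should stabilize the transition state and the products strongly. It judged the amine a strong, compact nitrogen donor. The forecaster expected the alkyne next to C1 to delocalize the developing charge in the transition state. Bromide was expected to be a good leaving group. The forecaster concluded that the barrier should sit below that of a simple alkyl bromide with the same amine. For the other end of the path, the forecaster judged the N4-C1 bond somewhat stronger than the C1-Br8 bond. It expected the continuum to stabilize the separated ions substantially. The forecaster expected a clearly downhill step, but it expected no enormous drop since the ions would stand apart.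

Time to put energies on this. The level is ωB97M-V/def2-TZVP//B3LYP-D3(BJ)/ma-def2-SVP (with p functions on hydrogen) in a conductor-like polarizable continuum model of acetonitrile and the energies are given in electronic energy, unless something else is named; a barrier is counted from the separated molecules; the geometries were optimised in that medium too. The saddle point has a barrier in electronic energy above the separated molecules at ωB97M-V/def2-TZVP//B3LYP-D3(BJ)/ma-def2-SVP (with p functions on hydrogen) in a conductor-like polarizable continuum model of acetonitrile that comes to 9.2 kcal/mol. On the height of that saddle point, the blind forecast of 19.0 kcal/mol for the barrier in electronic energy above the separated molecules at ωB97M-V/def2-TZVP//B3LYP-D3(BJ)/ma-def2-SVP (with p functions on hydrogen) in a conductor-like polarizable continuum model of acetonitrile lies 9.8 kcal/mol over the calculated value.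

That is one barrier of several, so I go through the kinds of energy, starting from the bare electronic one. Going from electronic energy to electronic energy with zero-point energy at B3LYP-D3(BJ)/ma-def2-SVP (with p functions on hydrogen) in a conductor-like polarizable continuum model of acetonitrile moves the barrier, counted from the separated molecules, by 0.9 kcal/mol, which counts as about the same. Going from electronic energy to enthalpy at B3LYP-D3(BJ)/ma-def2-SVP (with p functions on hydrogen) in a conductor-like polarizable continuum model of acetonitrile moves the barrier, counted from the separated molecules, by 1.0 kcal/mol, which counts as about the same. Now for the free energy, where the calculation has a barrier in free energy (harmonic, 1 atm) above the separated molecules at ωB97M-V/def2-TZVP//B3LYP-D3(BJ)/ma-def2-SVP (with p functions on hydrogen) in a conductor-like polarizable continuum model of acetonitrile that comes to 20.8 kcal/mol.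

The treatment of low modes after Grimme gives each vibration an entropy between that of a harmonic oscillator and that of a free rotor, closer to the rotor the softer the vibration, and it leaves zero-point energy and enthalpy harmonic. With that treatment the saddle point has a barrier in free energy (low modes after Grimme, 1 atm) above the separated molecules at ωB97M-V/def2-TZVP//B3LYP-D3(BJ)/ma-def2-SVP (with p functions on hydrogen) in a conductor-like polarizable continuum model of acetonitrile that comes to 21.4 kcal/mol.

The standard state is the last thing to vary in this list. The harmonic treatment then gives a barrier in free energy (harmonic, 1 M) above the separated molecules at ωB97M-V/def2-TZVP//B3LYP-D3(BJ)/ma-def2-SVP (with p functions on hydrogen) in a conductor-like polarizable continuum model of acetonitrile that comes to 18.9 kcal/mol. The low-mode treatment in that state gives a barrier in free energy (low modes after Grimme, 1 M) above the separated molecules at ωB97M-V/def2-TZVP//B3LYP-D3(BJ)/ma-def2-SVP (with p functions on hydrogen) in a conductor-like polarizable continuum model of acetonitrile that comes to 19.5 kcal/mol.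

Now the zero of the count. The two partners can be taken as separated molecules or as the complex they form at the reactant end of the path. Counted from the complex of the two partners the barrier in electronic energy at B3LYP-D3(BJ)/ma-def2-SVP (with p functions on hydrogen) in a conductor-like polarizable continuum model of acetonitrile is 3.1 kcal/mol higher than counted from the separated molecules. Keep basis-set superposition in mind: with a double-zeta basis, partners that sit close use each other's basis functions, so the complex and the saddle point both come out a few kcal/mol too low relative to the separated molecules.

Back to the level of the main numbers. From the complex, the saddle point has a barrier in electronic energy above the complex of the two partners at ωB97M-V/def2-TZVP//B3LYP-D3(BJ)/ma-def2-SVP (with p functions on hydrogen) in a conductor-like polarizable continuum model of acetonitrile that comes to 11.4 kcal/mol. The same zero in free energy gives a barrier in free energy (harmonic, 1 M) above the complex of the two partners at ωB97M-V/def2-TZVP//B3LYP-D3(BJ)/ma-def2-SVP (with p functions on hydrogen) in a conductor-like polarizable continuum model of acetonitrile that comes to 14.6 kcal/mol.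

Where does the step lead? The path ends with a -29.3 kcal/mol reaction energy in electronic energy between the minima at the two ends of the path at ωB97M-V/def2-TZVP//B3LYP-D3(BJ)/ma-def2-SVP (with p functions on hydrogen) in a conductor-like polarizable continuum model of acetonitrile. The same two ends show a -29.8 kcal/mol reaction energy in electronic energy between the minima at the two ends of the path at B3LYP-D3(BJ)/ma-def2-SVP (with p functions on hydrogen) in a conductor-like polarizable continuum model of acetonitrile. The separate molecules have a -25.6 kcal/mol reaction energy in electronic energy between the separate, relaxed molecules of the two sides at ωB97M-V/def2-TZVP//B3LYP-D3(BJ)/ma-def2-SVP (with p functions on hydrogen) in a conductor-like polarizable continuum model of acetonitrile. The blind forecast of -13.0 kcal/mol for the reaction energy in electronic energy between the separate, relaxed molecules of the two sides at ωB97M-V/def2-TZVP//B3LYP-D3(BJ)/ma-def2-SVP (with p functions on hydrogen) in a conductor-like polarizable continuum model of acetonitrile lies 12.6 kcal/mol over the calculated value.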